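The ring of atoms in which the bonds change, a ring of six at the saddle point, can be traced on the reaction as drawn: `c1cc([CH2:5][CH2:1][O:7][CH:6]=[O:2])ccn1>>[OH:2][CH:6]=[O:7].c1cc([CH:5]=[CH2:1])ccn1`. On the left stands one molecule, the formate ester `O=COCCc1ccncc1`. On the right stand two, formic acid, `O=CO`, and the vinylpyridine `C=Cc1ccncc1`. As drawn, from left to right, this step is an ester pyrolysis (syn elimination of an acid from a carboxylic or carbonic ester).

Around the ring of the saddle point the atoms run C5, H5, O2, C6, O7, C1 and back to C5. Three of the links in that circuit are bonds that are drawn as forming or breaking. H5-O2 forms. H5-C5 breaks. C1-O7 breaks. One bond therefore forms and two break, and the single reactant molecule comes apart into two products. H5 passes from carbon to oxygen, and the oxygen that receives it is O2, the carbonyl oxygen of the ester, whereas the oxygen that departs from the ethyl chain is O7.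

The other three links stay in place and change their drawn order. C5-C1 rises to a double bond, the alkene of the vinylpyridine. O7-C6 rises to a double bond, and C6-O2 drops to a single bond. The two oxygens thus exchange their roles: O7, the ester oxygen of the reactant, is the carbonyl oxygen of formic acid, and O2, the carbonyl oxygen of the reactant, is its hydroxyl oxygen.

Now the groups at the reacting atoms. C5 is joined directly to the pyridine ring, at the ring carbon opposite the nitrogen, and it carries one further hydrogen beside H5 and C1. C1 carries two hydrogens beside C5 and O7, and it ends as the methylene end of the vinyl group. The ester is a formate: C6 carries one hydrogen beside O2 and O7. Neither C1 nor C5 bears an alkyl group. The pyridine ring lies outside the reacting atoms, and its nitrogen is drawn alike on both sides of the arrow. All three species are neutral as drawn. Across the arrow, C1 and C5 stay with the pyridine ring, and C6, O2, O7 and H5 leave as the acid.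

At B3LYP-D3(BJ)/def2-SVP in the gas phase: electronic energies, counted from the minimum at the reactant end of the path; a bond's progress is the share made of its change in Wiberg bond order between the path's two ends. 44.2 kcal/mol up to the saddle point, +8.8 kcal/mol from end to end of the path. The saddle point in numbers: H5-O2 1.25 Å (bond order 0.42), H5-C5 1.38 Å (bond order 0.40) and C1-O7 1.90 Å (bond order 0.45). 54%: so far, on the mean, the three forming and breaking bonds have come at the saddle point; over 220 steps of the class, computed alike, the median is 53%, and the middle eight tenths run from 50% to 55%: this step lies at the upper edge of that span, within a point of its end. Halved at the median of their reaction energies, +8.8 kcal/mol, these steps show a median of 52% at the saddle points of the less uphill half and of 53% in the other half: within a point of each other: in this class the two halves do not part; this step is of the less uphill half. Its class beside two others computed alike, in the order of their median reaction energies; each gives that median and the median of how far the bonds have come at the saddle points: a retro-Diels-Alder loss of dinitrogen from the bicyclic adduct of an azine and an alkene, 376 steps: -35.3 kcal/mol, 39%; a Diels-Alder reaction of a 2-pyrone with an alkene, 181 steps: -14.4 kcal/mol, 40%; this step's class, 220 steps: +8.8 kcal/mol, 53%. Within 3 points of the median of this step's class: there lie eight of ten or more of its steps, and so much a next step of the class has to allow for. At the more reliable ωB97M-V/def2-TZVP the median reaction energy for the Diels-Alder reaction of a 2-pyrone with an alkene would be about -21 kcal/mol in place of -14.4 kcal/mol.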